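`CO[C:2]1=[N:4][C@H:5](OC(F)(F)F)[CH2:8]1`

The bonds to be made and broken, C8-C5, C8-C2, N4-C5 and C2-N4, are labelled in `CO[C:2]1=[N:4][C@H:5](OC(F)(F)F)[CH2:8]1>>CO[C:2](/[N:4]=[CH:5]\OC(F)(F)F)=[CH2:8]`. The step drawn here, read from left to right, is a four-electron ring opening of a 1-azetine.

The reactant is a four-membered ring of three carbons and one nitrogen, with the atoms C2, N4, C5 and C8 joined in that order and the ring closed by the single bond from C8 back to C2. C2 is the carbon of the ring's carbon-nitrogen double bond, and it carries a methoxy group outside the ring. N4 carries no substituent: it has its double bond to C2 and its single bond to C5. C5 is a stereocentre, bearing one hydrogen and a trifluoromethoxy group attached through oxygen. C8 is a ring methylene with two hydrogens, and it links C5 to C2.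

Reactant and product are isomers. C8-C5 breaks, and no new connection between atoms forms. C8-C2 rises to a double bond and N4-C5 rises to a double bond. C2-N4 drops to a single bond. No hydrogen moves, and the bonds to the oxygens of the methoxy and trifluoromethoxy groups stand outside the list of changes.

The product is an open chain. C8 is now a terminal methylene, C2 bears the methoxy group and joins that methylene to N4, and C5, no longer a stereocentre, bears its hydrogen and the trifluoromethoxy group on the new carbon-nitrogen double bond, drawn with C2 and the trifluoromethoxy oxygen on the same side.

Electronic energies in the gas phase, barriers from the reactant at its lowest located minimum; both levels on geometries from B3LYP-D3(BJ)/def2-SVP. From B3LYP/def2-SVP to B3LYP-D3(BJ)/def2-SVP this step's barrier goes from 45.0 kcal/mol to 43.1 kcal/mol: by -1.9 kcal/mol. Of its class 328 steps are computed alike: for them that move has a median of -0.3 kcal/mol, and eight of ten lie between -1.3 kcal/mol and +0.3 kcal/mol: this step lies under the lower end of that span. The class's median move, -0.3 kcal/mol, is small: what counts on a next step of this class computed alike is the allowance: the barrier at B3LYP/def2-SVP with the median added came within 1.0 kcal/mol of the barrier at B3LYP-D3(BJ)/def2-SVP in eight of ten or more of these steps. Held against this step: the sum, 44.7 kcal/mol, lies 1.6 kcal/mol from the barrier at B3LYP-D3(BJ)/def2-SVP, 43.1 kcal/mol: outside the allowance.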